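Begin with the groups around the reacting atoms in `C[C:3]([CH3:7])=[CH:6][C-:2](C)[N+:8]#[C:9]c1ccccc1F>>C[C:3](=[CH2:7])/[CH:6]=[C:2](C)\[N:8]=[CH:9]\c1ccccc1F`. C3 carries two methyl groups, and one of them, with C7 at its centre, holds the hydrogen H7. C3 is joined by a double bond to C6, which bears a single hydrogen, and C6 leads on to C2. C2 carries the formal negative charge and a methyl group of its own. Next along the chain comes N8, with the formal positive charge, and then C9, triply bound to N8. C9 holds a phenyl ring with a fluorine in an ortho position and, in the reactant, no hydrogen.

As drawn, from left to right, this step is a [1,6] shift of hydrogen from a methyl group, cis to the dipole on the far carbon of the vinyl group, to the nitrile carbon of a C-vinyl nitrile ylide, giving a 2-azatriene.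

Which bonds have to change? H7 leaves C7 and arrives on C9, so H7-C7 breaks and H7-C9 forms. The drawing also rearranges the chain in the same step: C7-C3 rises to a double bond, C3-C6 drops to a single bond, C6-C2 rises to a double bond, and N8-C9 drops from a triple to a double bond. The formal charges are gone from the product.

How long are the two bonds to the moving hydrogen at the saddle point? The path starts with an H7-C7 distance of 1.11 Å at the reactant end of the path and ends with an H7-C9 distance of 1.10 Å at the product end of the path. Between those two ends, the optimised saddle point has 1.43 Å for H7-C9 and 1.29 Å for H7-C7 at the transition state.

How far has each of these bonds come? The charges are IAO charges and the bond orders are of Wiberg's kind, in the IAO basis, at B3LYP-D3(BJ)/def2-SVP. In the calculation, H7-C9 stands at 41% of its change in bond order at the transition state, and H7-C7 stands at 42% of its change in bond order. Put side by side, at the transition state, H7-C7 and H7-C9 are about equally far along.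

What does the chain of heavy atoms look like at that point? The saddle point has C7-C3 with a bond order of 1.23 at the transition state and C6-C2 with a bond order of 1.25. The chain also holds C3-C6 with a bond order of 1.55 and C2-N8 with a bond order of 1.43.

Does the moving hydrogen change its charge on the way across? The calculation places 0.14 e on H7 at the reactant end of the path and 0.14 e on H7 at the transition state. On the carbon that receives it, the values are -0.07 e on C9 at the reactant end of the path and -0.01 e on C9 at the transition state.

Where does the saddle point lie between reactant and product, and does anything interrupt the path? The transition state is central, and the path runs in one stage.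

How high is the climb to this point? For the energies, unless the sentence names something else, read every energy as electronic energy at ωB97M-V/def2-TZVP on geometries from B3LYP-D3(BJ)/def2-SVP in the gas phase and every barrier as measured from the reactant at its lowest located minimum. The calculation gives a barrier of 14.5 kcal/mol at ωB97M-V/def2-TZVP//B3LYP-D3(BJ)/def2-SVP in the gas phase, in electronic energy, above the reactant at its lowest located minimum.

Where does the step end, once the former H7 sits on C9? It ends at the neutral product, with a -27.0 kcal/mol reaction energy at ωB97M-V/def2-TZVP//B3LYP-D3(BJ)/def2-SVP in the gas phase, in electronic energy, between the reactant and the product, each at its lowest located minimum.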